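In `O=[S:9](c1ncco1)c1ncco1.C[C:4](=[O:6])[O:1][OH:5]>>O=[S:9](c1ncco1)(c1ncco1)=[O:5].C[C:4]([OH:6])=[O:1]`, the bonds to be made are S9-O5 and H5-O6, and the bonds to be broken are O5-H5 and O5-O1. As drawn, from left to right, this step is an oxidation of a sulfoxide to a sulfone by a peracid. The barrier is computed for the neutral sulfoxide and the neutral peracid in the gas phase, so it gives no rate, and this step alone does not show how a sulfoxide compares with its sulfide. The sulfoxide `O=[S:9](c1ncco1)c1ncco1` has S9 at its centre. This sulfur bears one oxygen, drawn with a double bond, and two oxazole rings. Each ring has five members and is joined to S9 through the carbon that lies between the ring nitrogen and the ring oxygen. The peracid `C[C:4](=[O:6])[O:1][OH:5]` has a methyl group on C4, O6 joined to C4 by a double bond, and O1 joined to C4 by a single bond. O1 is linked to O5 through the peroxide bond, and O5 carries H5 as the hydroxyl hydrogen. The oxygen that arrives on S9 is O5, the terminal atom of that link, and H5 passes from O5 to O6, the carbonyl oxygen of the peracid. At C4, O1-C4 rises to a double bond and C4-O6 drops to a single bond. New in the sulfone `O=[S:9](=[O:5])(c1ncco1)c1ncco1` is a second oxygen on S9, which now bears two oxygens and the two rings; new in the acetic acid `C[C:4](=[O:1])[OH:6]` is the hydroxyl group on C4, made up of O6 and H5, beside the carbonyl oxygen O1.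

Electronic energies in the gas phase, barriers from the separated molecules; both levels on geometries from B3LYP-D3(BJ)/def2-SVP. 18.1 kcal/mol at B3LYP/def2-SVP, 13.6 kcal/mol at B3LYP-D3(BJ)/def2-SVP: this step's barrier moves by -4.5 kcal/mol between the two. Over 44 steps of the class, computed alike, that change has a median of -4.5 kcal/mol; its middle eight tenths run from -5.2 kcal/mol to -3.3 kcal/mol: this step lies inside that span. For a next step of this class computed alike, add the class's median to its barrier at B3LYP/def2-SVP and allow 1.2 kcal/mol either way for the barrier at B3LYP-D3(BJ)/def2-SVP: of the steps counted, eight of ten or more bear that out. This step's own barriers, 18.1 kcal/mol at B3LYP/def2-SVP and 13.6 kcal/mol at B3LYP-D3(BJ)/def2-SVP, differ by 4.5 kcal/mol; once the median is added the distance is 0.0 kcal/mol (the sum: 13.6 kcal/mol): within the allowance. The 44 steps counted do not include this step.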